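The reactant `[H]/[N:6]=[C:8](/[CH:3]=[CH:2]/[NH2:4])[CH3:7]` is a short chain. The imine carbon C8 carries the methyl carbon C7 and the imine nitrogen N6, and it is joined through C3 to C2. C2 bears the hydrogen H2 and the amino nitrogen N4. The products are methane, `[CH4:7]`, and the fragment `[NH:6]=[C:8]=[CH:3][C-:2]=[NH2+:4]`, drawn with a negative formal charge on C2 and a positive one on N4. Three bonds change as drawn. C7-C8 breaks, C2-H2 breaks, and C7-H2 forms. The reacting atoms C7, C8, C3, C2 and H2 make up a ring of five atoms at the transition state.

What would one expect from these structures alone? The forecaster judged the methyl group to be a poor leaving fragment. It reasoned that a vinylic hydrogen would be hard to remove. The forecaster held that the charge-separated fragment would find nothing around it to steady its charges. The forecaster concluded that the step should cost much energy, and it expected a late transition state. On the sequence, the forecaster argued that a methyl carbon still bound to its neighbour could take up no hydrogen. The forecaster expected the carbon-carbon bond to change before the bond from C2 to hydrogen. The path should then divide into two stages, a stretching stage and a hydrogen-transfer stage. For the barrier, the forecaster thought that the cost of the carbon-carbon cleavage, of the hydrogen transfer and of the charge separation would all count.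

Two conventions are needed for the walk along the path. For the energies, the level is B3LYP-D3(BJ)/def2-SVP in the gas phase and the energies are given in electronic energy, unless something else is named; a barrier is counted from the minimum at the reactant end of the path. For the bonds, the bond orders are of Wiberg's kind, in the IAO basis and the charges are IAO charges.

The place to look on the reactant side of the path is the methyl carbon, its distance to C8 and its distance to the hydrogen on C2. The calculation gives that at 26% of the stretch of the path in which the bonds change the electronic energy at B3LYP-D3(BJ)/def2-SVP in the gas phase is 57.4 kcal/mol above the minimum at the reactant end of the path, with C7-H2 at 1.95 Å (bond order 0.04), C2-H2 at 1.09 Å (0.88), C7-C8 at 2.16 Å (0.71).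

How high is the top of the path? The calculation gives a barrier of 87.0 kcal/mol in electronic energy above the minimum at the reactant end of the path at B3LYP-D3(BJ)/def2-SVP in the gas phase. On the same geometries, the second level gives a barrier of 93.0 kcal/mol in electronic energy above the minimum at the reactant end of the path at ωB97M-V/def2-TZVP//B3LYP-D3(BJ)/def2-SVP in the gas phase. On the height, the blind forecast of 82.0 kcal/mol for the barrier in electronic energy above the minimum at the reactant end of the path at B3LYP-D3(BJ)/def2-SVP in the gas phase came out 5.0 kcal/mol too low.

Where on the path does this top lie? According to the calculation, the transition state lies at 50% of the stretch of the path in which the bonds change. On its position, the blind forecast that the transition state would be late holds: judged by how far the bond changes have come, the transition state is late.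

Beyond the top, the thing to look at is the hydrogen, with its old partner C2 on one side and its new partner C7 on the other. The calculation gives that at 74% of the stretch of the path in which the bonds change the electronic energy at B3LYP-D3(BJ)/def2-SVP in the gas phase is 74.5 kcal/mol above the minimum at the reactant end of the path, with C7-H2 at 1.10 Å (bond order 0.83), C2-H2 at 1.79 Å (0.11), C7-C8 at 2.54 Å (0.05).

How do the two bonds to the hydrogen relate to each other? The calculation gives that along the path C2-H2 and C7-H2 change together. For the carbon-carbon bond, C7-C8 is half changed at 41% of the stretch of the path in which the bonds change, and for the bond from C2 to the hydrogen, C2-H2 is half changed at 48% of that stretch. On the sequence, the blind forecast that C7-C8 would change before C2-H2 along the path has the numbers leaning in its favour: they put C7-C8 ahead, though not by enough on every measure for a firm call. On the shape of the path, the forecast that the path would run in two stages does not hold: the path runs in one stage.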